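I write the step down: `[CH2:7]=[CH:6]COc1[c:1]c(-c2nc(NCc3cc(c(F)cc3)F)c3ccccc3n2)cc(c1O)O>>[c:1]12c(OC[CH:6][CH2:7]2)c(O)c(cc1-c1nc2ccccc2c(n1)NCc1ccc(c(c1)F)F)O`. I begin at C1. It is a ring carbon with an open valence and no hydrogen. One ring neighbour of C1 carries the fused nitrogen heterocycle, which bears the difluorobenzylamino group. The other ring neighbour carries an ether oxygen. That oxygen holds a methylene group, and the methylene holds C6. C6 is double-bonded to C7, a terminal methylene carbon. Further round the ring sit two hydroxyl groups.

Now the bonds. C7-C1 forms. C7-C6 becomes single. No bond breaks as drawn. C7 is joined to C1, so a ring closes. In the product the open valence sits on C6. Read left to right, the step is a six-membered ring closure by an aryl radical onto an allyl group.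

I have my questions. How close do C7 and C1 come at the saddle point? Does C7-C6 look like a double bond there, or like a single one? I take the reactant picture for reference, with C7-C6 of length 1.32 Å at the path's start. The transition state shows C7-C1 of length 2.35 Å in the transition structure, beside a C7-C6 length of 1.34 Å in the transition structure. I set the product next to that: it has C7-C1 measuring 1.51 Å at the product end of the path, beside C7-C6 at 1.48 Å at the path's end.

Next question: how high is the barrier? I fix the terms before I answer. Barriers count from the minimum on the reactant side, as gas-phase electronic energy. The origin of the energies and coordinates is a neural network potential, OrbMol v2. This ring closure has a 6.2 kcal/mol barrier. One question remains: where does the step finish? I write it down: the calculation arrives at a reaction energy that comes to -37.9 kcal/mol between the path's two minima. The path was followed from one starting conformer. The potential aims to copy ωB97M-V with def2-TZVPD.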